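Shown `Cl/[CH:6]=[CH:7]/[CH:5]=[CH2:4].O=C1NC(=O)[CH:9]=[CH:2]1>>O=C1NC(=O)[C@@H:9]2[C@H:6](Cl)[CH:7]=[CH:5][CH2:4][C@H:2]12`, the forecaster thought at once of the chlorine on C6.

As drawn, from left to right, this step is a Diels-Alder reaction.

Partner A is `[CH2:4]=[CH:5]/[CH:7]=[CH:6]/Cl`, which bears C4, C5, C6 and C7, and partner B is `O=C1[CH:2]=[CH:9]C(=O)N1`, which bears C2 and C9. Partner A is a chain of four carbons, with C4 as its methylene end and C6 carrying the chlorine. Partner B is a five-membered ring holding a nitrogen and two carbonyl groups, and its double bond joins C2 and C9. Two bonds form, C4-C2 and C6-C9, and they close a six-membered ring. C5-C7 rises to a double bond, while C4-C5, C7-C6 and C2-C9 each drop to a single bond.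

How long should the forming bonds be at the transition state? The forecaster reasoned that the chlorine would make C6 the harder terminus to reach and would reduce its orbital coefficient. It expected C4-C2 to be the shorter of the two forming bonds and C6-C9 the longer.

Where on the path should the transition state lie? The forecaster judged that a concerted, exothermic step should reach it before the midpoint of bond formation. The transition state would be early, with the forming bonds still long beside their product values.

How high should the barrier be? The two carbonyl groups should make partner B strongly electron-poor, and the chlorine should leave partner A reasonably reactive. Such a pairing should react readily. The forecaster guessed a figure for the barrier from that.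

Now the saddle point itself. The calculation locates it with a single imaginary frequency of 443i cm-1. Its reacting atoms form a ring of six atoms, and the arrangement is endo. Along the path the bonds change in one stage.

What are the two distances there? At the methylene end, the optimised structure has a C4-C2 distance of 2.18 Å at the transition state. The forecast of 2.15 Å for C4-C2 was 0.03 Å too short, which counts as a hit.

At the chlorine-bearing end, the same structure has a C6-C9 distance of 2.34 Å. The forecast of 2.38 Å for C6-C9 was 0.04 Å too long, which counts as a hit. The path ends with a C4-C2 distance of 1.55 Å at the product end of the path and a C6-C9 distance of 1.55 Å.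

The charges are IAO charges and the bond orders are of Wiberg's kind, in the IAO basis, at B3LYP-D3(BJ)/def2-SVP. How far have the bonds come by the saddle point? The new links carry C4-C2 with a bond order of 0.37 at the transition state and C6-C9 with a bond order of 0.29. Along the chain stand C5-C7 with a bond order of 1.38, C4-C5 with a bond order of 1.47 and C7-C6 with a bond order of 1.47. On partner B stands C2-C9 with a bond order of 1.46. The two forming bonds have made 33% of their change in bond order on average. The blind forecast that the transition state would be early holds: this is an early transition state.

Which way has charge moved by this point? Partner A has given up 0.14 e of charge at the transition state, and partner B has taken up 0.14 e of charge at the transition state. Among the frontier orbitals, the gap from the HOMO of partner A to the LUMO of partner B at B3LYP-D3(BJ)/def2-SVP, 3.6 eV, is smaller than the gap from the HOMO of partner B to the LUMO of partner A at B3LYP-D3(BJ)/def2-SVP, 6.4 eV.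

What remains is the energy. Energies are given in electronic energy at ωB97M-V/def2-TZVP//B3LYP-D3(BJ)/def2-SVP in the gas phase and a barrier is counted from the separated molecules, unless something else is named. Across the whole step, the calculation has a reaction energy of -45.5 kcal/mol between the separate, relaxed molecules of the two sides, in electronic energy at ωB97M-V/def2-TZVP//B3LYP-D3(BJ)/def2-SVP in the gas phase. For the shape of the saddle point, the 18.3 kcal/mol of electronic energy to distort partner A, the 8.5 kcal/mol of electronic energy to distort partner B and the electronic interaction energy of -20.2 kcal/mol between them add up to the barrier of 6.6 kcal/mol in electronic energy above the separated molecules at B3LYP-D3(BJ)/def2-SVP in the gas phase.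

How high is the climb? In the calculation, one set of structures, the saddle point and the minima on both sides as optimised at B3LYP-D3(BJ)/def2-SVP, gives a barrier in electronic energy above the separated molecules in the gas phase of 6.6 kcal/mol at B3LYP-D3(BJ)/def2-SVP, 12.7 kcal/mol at M06-2X/def2-TZVP, 4.8 kcal/mol at PBE0-D3(BJ)/def2-SVP, 8.3 kcal/mol at PBE0-D3(BJ)/def2-TZVP and 13.6 kcal/mol at ωB97M-V/def2-TZVP. The blind forecast of 15.5 kcal/mol for the barrier in electronic energy above the separated molecules at ωB97M-V/def2-TZVP//B3LYP-D3(BJ)/def2-SVP in the gas phase was 1.9 kcal/mol too high, which counts as a hit.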